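Note to self, start from the drawing: `C[SiH:5](C)[C@@H:7]1[CH:3]=[CH:6][CH:9]=[C:8]1c1ccc(Br)cc1>>C[SiH:5](C)[C@H:3]1[CH:7]=[C:8](c2ccc(Br)cc2)[CH:9]=[CH:6]1`. The ring has five carbons. The dimethylsilyl group sits on C7, the one ring carbon that is not part of a double bond. C7 has two ring neighbours, C3 and C8. C8 carries the para-bromophenyl group and is double-bonded to C9, while C3 carries a hydrogen and is double-bonded to C6. Silicon has to move from C7 to C3: Si5-C3 forms and Si5-C7 breaks. Reading the product, C7-C8 and C6-C9 rise to double bonds, while C3-C6 and C9-C8 drop to single bonds. The aryl group stays on C8.

As drawn, from left to right, this step is a [1,5]-sigmatropic shift of a silyl group around a cyclopentadiene ring.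

The forecaster reasoned that silicon should shift easily because its bonds are long and polarizable. It reasoned that the aryl group on C8 should lend a little extra stabilization at the saddle point and shave the barrier slightly. The forecaster thought that silicon beside the aryl-bearing carbon should cost some energy in the reactant, and that this cost should go away once silicon sits on C3. It judged that the aryl group should stay conjugated with the diene at little cost. The forecaster concluded that the step should run mildly downhill.

Now the energies: barriers are counted from the reactant at its lowest located minimum; unless something else is named they are given in electronic energy, in the gas phase, at ωB97M-V/def2-TZVP//B3LYP-D3(BJ)/def2-SVP. For this saddle point the calculation gives a barrier of 14.0 kcal/mol in electronic energy above the reactant at its lowest located minimum at ωB97M-V/def2-TZVP//B3LYP-D3(BJ)/def2-SVP in the gas phase. The blind forecast of 14.0 kcal/mol for the barrier in electronic energy above the reactant at its lowest located minimum at ωB97M-V/def2-TZVP//B3LYP-D3(BJ)/def2-SVP in the gas phase was exactly right, which counts as a hit.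

Next, the level of theory: with the saddle point and the minima on both sides kept as optimised at B3LYP-D3(BJ)/def2-SVP, the barrier in electronic energy above the reactant at its lowest located minimum in the gas phase comes to 16.0 kcal/mol at B3LYP-D3(BJ)/def2-SVP, 12.8 kcal/mol at PBE0-D3(BJ)/def2-TZVP, 15.9 kcal/mol at ωB97X-D/def2-SVP and 14.0 kcal/mol at ωB97M-V/def2-TZVP. Set against the geometry's own level, in electronic energy in the gas phase, the change from B3LYP-D3(BJ)/def2-SVP to PBE0-D3(BJ)/def2-TZVP//B3LYP-D3(BJ)/def2-SVP lowers the barrier, counted from the reactant at its lowest located minimum, by 3.2 kcal/mol. The other comparison for my notes: in electronic energy in the gas phase, the change from B3LYP-D3(BJ)/def2-SVP to ωB97X-D/def2-SVP//B3LYP-D3(BJ)/def2-SVP moves the barrier, counted from the reactant at its lowest located minimum, by 0.1 kcal/mol, which counts as about the same.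

Last, where the step leads. The step ends with a 1.0 kcal/mol reaction energy in electronic energy between the minima at the two ends of the path at ωB97M-V/def2-TZVP//B3LYP-D3(BJ)/def2-SVP in the gas phase. The same two ends show a 2.0 kcal/mol reaction energy in electronic energy between the minima at the two ends of the path at B3LYP-D3(BJ)/def2-SVP in the gas phase. The step also has a 1.2 kcal/mol reaction energy in electronic energy between the separate, relaxed molecules of the two sides at ωB97M-V/def2-TZVP//B3LYP-D3(BJ)/def2-SVP in the gas phase. For the energy of the whole step, the blind forecast of -1.5 kcal/mol for the reaction energy in electronic energy between the separate, relaxed molecules of the two sides at ωB97M-V/def2-TZVP//B3LYP-D3(BJ)/def2-SVP in the gas phase was 2.7 kcal/mol too low.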